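`Cl/[CH:9]=[CH:6]/[CH:4]=[CH2:5].O=C1C=CC(=O)[CH:3]=[C:1]1Cl>>O=C1C=CC(=O)[C@H:3]2[CH2:5][CH:4]=[CH:6][C@@H:9](Cl)[C@@:1]12Cl`

`Cl/[CH:9]=[CH:6]/[CH:4]=[CH2:5].O=C1C=CC(=O)[CH:3]=[C:1]1F>>O=C1C=CC(=O)[C@@H:3]2[CH2:5][CH:4]=[CH:6][C@H:9](Cl)[C@:1]12F`

One class holds both reactions shown: taken from left to right as drawn, either one is a Diels-Alder reaction.

A single group is changed between the two reactions: C1 bears a chlorine atom in the chloro member and a fluorine atom in the fluoro member. On the left-hand side of each reaction stand two separate molecules. One is an open chain of four carbons with a chlorine atom on C9 and with double bonds between C9 and C6 and between C4 and C5. The other is a six-membered ring with two carbonyl groups and a double bond between C3 and C1, and C3 carries a hydrogen atom. On the right-hand side stands one molecule of two six-membered rings, fused along the bond between C3 and C1. The bond C5-C3 forms, and the bond C9-C1 forms, closing a new ring through C1, C3, C5, C4, C6 and C9. No pair of bonded atoms comes apart. C5-C4 drops to a single bond, C6-C9 drops to a single bond, C3-C1 drops to a single bond, and C4-C6 rises to a double bond. On the left-hand side the changed group sits on a carbon of a double bond whose order changes. On the right-hand side it sits on that same atom, C1, which also holds the new bond to C9.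

A difference of 1.0 kcal/mol or less is too close to call; above that, the lower reaction energy is the more negative or less positive one; for both members the reaction energy is taken between the separate, relaxed molecules of the two sides, right-hand side less left-hand side; the four reaction energies are electronic energies, computed for the gas phase; structures are not part of the comparison: reactants and products are those optimised at B3LYP-D3(BJ)/def2-SVP for both levels.

At B3LYP-D3(BJ)/def2-SVP the reaction energy of the chloro member is -42.1 kcal/mol and that of the fluoro member -42.5 kcal/mol; the two differ by 0.4 kcal/mol: too close to call.

The chloro member has a reaction energy of -31.6 kcal/mol at B3LYP-D3(BJ)/def2-TZVP, the fluoro member one of -32.9 kcal/mol; the fluoro member's reaction energy is the lower of the two, by 1.3 kcal/mol.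

On paper, the fluoro member's reaction forwards and the chloro member's backwards add up to an exchange, whose energy is the fluoro member's reaction energy less the chloro member's.

Between B3LYP-D3(BJ)/def2-SVP and B3LYP-D3(BJ)/def2-TZVP the shifts in reaction energy are +10.5 kcal/mol for the chloro member, +9.6 kcal/mol for the fluoro member; with its sign, the difference is -0.4 kcal/mol before and -1.3 kcal/mol after the change, 0.9 kcal/mol apart.

Within the class (3,580 counted pairs from 3,825 reactions), by size, reaction energies shift by 7.7 kcal/mol in the median and differences change by 0.4 kcal/mol; eight in ten differences change by no more than 0.9 kcal/mol; ranking is possible at B3LYP-D3(BJ)/def2-SVP for 2,304 pairs: at B3LYP-D3(BJ)/def2-TZVP the ranking comes out the same in 2,049, opposite in 27, too close to call in 228; this pair was itself counted.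

If the pair is a new one of this class, no correction is applied: the difference at B3LYP-D3(BJ)/def2-SVP is taken over at B3LYP-D3(BJ)/def2-TZVP, and eight times out of ten that misses by 0.9 kcal/mol or less; the ranking is kept in 2,049 of 2,304 ranked pairs; for a single reaction energy the median shift is 7.7 kcal/mol, two times the difference's 0.4 kcal/mol or more; the counts compare one setting with the other and give no verdict on either level.

The rule, applied to this pair, misses by 0.9 kcal/mol, within the 0.9 kcal/mol allowed; and a ranking is possible at B3LYP-D3(BJ)/def2-TZVP (the fluoro member lower) but not at B3LYP-D3(BJ)/def2-SVP.

How often such an estimate holds was counted on some computed cases of the class; for further cases it may hold less often.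

The reaction energies are better taken from ωB97M-V/def2-TZVP, which on the same geometries gives -42.1 kcal/mol for the chloro member and -43.4 kcal/mol for the fluoro member.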